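Problem. An acetyl group changes its place within one molecule: `[H]/[N:5]=[C:4](\O)[CH2:6][C:2](C)=O>>C[C:2](=O)[NH:5][C:4](O)=[CH2:6]`. Energies are given in electronic energy at B3LYP-D3/TZVP in the gas phase, unless something else is named, and a barrier is counted from the reactant as the data set optimised it on its own. The RGD1 data set reports no path followed from this saddle point at a DFT level; it assigned the saddle point to this reaction with a trained classifier; the energies, at B3LYP-D3/TZVP, are the set's own, and the bond orders and charges are ours, at B3LYP-D3(BJ)/def2-SVP on the set's geometries. How high is the barrier of this step, and what are the lengths of N5-C2 and C2-C6 at the transition state?

Solution. The drawn structures fix the bonds. In the reactant `[H]/[N:5]=[C:4](\O)[CH2:6][C:2](C)=O`, the methylene carbon C6 is bonded both to C4 and to the ketone carbon C2. C4 carries a hydroxyl group and a double bond to N5, and N5 bears one hydrogen. In the product `[CH2:6]=[C:4](O)[NH:5][C:2](C)=O`, C2 is bonded to N5. Its methyl group and its carbonyl oxygen are the same on both sides. Four bonds therefore change. N5-C2 forms. C2-C6 breaks. C4-C6 rises to a double bond. N5-C4 drops to a single bond. The reacting atoms N5, C4, C6 and C2 make a ring of four atoms at the transition state, with C2 between the two ends of the three-atom unit.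

How high should such a barrier be? The forecaster pictured C2 bridging N5 and C6 in a tight four-membered ring. It reasoned that the carbonyl oxygen on C2 would take up negative charge, and that the hydroxyl group on C4 would help as well. The forecaster judged that a shift of this kind would nevertheless be costly, and it thought that cleaving a carbon-carbon bond would be a large part of that cost. A high barrier was therefore expected.

The calculation gives a 46.4 kcal/mol barrier in electronic energy at B3LYP-D3/TZVP in the gas phase (above the reactant as the data set optimised it on its own). On the barrier: the blind forecast of 45.0 kcal/mol for the barrier in electronic energy at B3LYP-D3/TZVP in the gas phase (above the reactant as the data set optimised it on its own) came out 1.4 kcal/mol too low, which counts as a hit. The two sides of the step are compared by a reaction energy of -6.7 kcal/mol in electronic energy at B3LYP-D3/TZVP in the gas phase (between the molecules of the two sides, each as the data set optimised it on its own). The way back meets a reverse barrier of 53.2 kcal/mol in electronic energy at B3LYP-D3/TZVP in the gas phase (above the product as the data set optimised it on its own).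

What are the two lengths? The forecaster expected the breaking bond to be stretched well beyond a single bond. It reasoned that nitrogen attacks a carbonyl carbon readily, so the forming bond should be somewhat the shorter of the two.

The calculation places N5-C2 at 1.67 Å and C2-C6 at 1.97 Å at the transition state. On the forming bond: the forecast of 1.95 Å for N5-C2 came out 0.28 Å too long. On the breaking bond: the forecast of 2.10 Å for C2-C6 came out 0.13 Å too long, which counts as a hit.

How far has each bond changed at the saddle point? A convention comes before the answer: the charges are IAO charges and the bond orders are of Wiberg's kind, in the IAO basis, at B3LYP-D3(BJ)/def2-SVP on the data set's geometries. The calculation finds N5-C2 with a bond order of 0.64 at the transition state and C2-C6 with a bond order of 0.51. As shares of the change between the two sides: N5-C2 stands at 56% of its change in bond order, and C2-C6 stands at 48% of its change in bond order. The two bonds of the three-atom unit appear as C4-C6 with a bond order of 1.19 and N5-C4 with a bond order of 1.50. On the position of the saddle point: the transition state is central. The four changes give a synchronicity of 0.92 at the transition state.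

Where does the charge sit in the ring? The calculation shows C2 with a charge of 0.42 e at the transition state, C6 with a charge of -0.46 e and N5 with a charge of -0.37 e.

The answer: a barrier of 46.4 kcal/mol in electronic energy at B3LYP-D3/TZVP in the gas phase (above the reactant as the data set optimised it on its own); N5-C2 at 1.67 Å and C2-C6 at 1.97 Å at the transition state.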